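`C[SiH2:1][CH2:8]/[CH:3]=[CH:9]/c1cc(F)cc(F)c1`

Si1-C9 has to form and Si1-C8 has to break in `C[SiH2:1][CH2:8]/[CH:3]=[CH:9]/c1cc(F)cc(F)c1>>C[SiH2:1][C@@H:9](c1cc(F)cc(F)c1)[CH:3]=[CH2:8]`. As drawn, from left to right, this step is a 1,3-silyl shift of an allylsilane.

Reading the drawing, for my own later use. In the reactant, silicon carries a methyl group and two hydrogens and is bonded to the methylene carbon C8. C8 is joined to C3, and C3 is double-bonded to C9, which carries one hydrogen and the difluorophenyl ring. On the product side, silicon sits on C9. C9 is now a saturated carbon with four different neighbours: silicon, C3, the ring and one hydrogen, and the product is drawn with a defined configuration there. C8 has become a methylene end. Silicon has four neighbours on both sides of the arrow: the methyl carbon, two hydrogens and one carbon of the chain. The ring stays on C9 throughout the drawing, and its two fluorines stand on unlabelled ring carbons, so the ring adds nothing to the bond bookkeeping. Silicon has to get from C8 to C9 across the three-carbon unit, and C3, the middle atom, has no bond to silicon on either side of the arrow. C8-C3 rises to a double bond. C3-C9 drops to a single bond.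

Conventions for these notes. What follows is electronic energy at B3LYP-D3(BJ)/def2-SVP in the gas phase wherever nothing else is named, with each barrier counted from the minimum at the reactant end of the path. By bond order is meant the Wiberg bond order in the IAO basis, by charge the IAO charge.

The path has a single stage. Take the distances from Si1 to C8 and to C9: at 26% of the stretch of the path in which the bonds change the electronic energy at B3LYP-D3(BJ)/def2-SVP in the gas phase is 37.6 kcal/mol above the minimum at the reactant end of the path, with Si1-C9 at 2.64 Å (bond order 0.07), Si1-C8 at 2.12 Å (0.58).

How high is the top of the path? The calculation comes to a barrier in electronic energy above the minimum at the reactant end of the path at B3LYP-D3(BJ)/def2-SVP in the gas phase that comes to 46.6 kcal/mol. Right beside it stands a barrier in electronic energy above the minimum at the reactant end of the path at ωB97M-V/def2-TZVP//B3LYP-D3(BJ)/def2-SVP in the gas phase that comes to 46.2 kcal/mol.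

Where does the transition state lie? The transition state lies at 51% of the stretch of the path in which the bonds change.

Which of Si1-C8 and Si1-C9 has come further at that point? Si1-C8 is further along than Si1-C9 at the transition state.

And do these two bonds change together or one after the other? Along the path Si1-C8 changes before Si1-C9. In numbers, Si1-C8 is half changed at 34% of the stretch of the path in which the bonds change, and Si1-C9 is half changed at 67% of that stretch.

Back to the distances from Si1 to C9 and to C8: at 98% of the stretch of the path in which the bonds change the electronic energy at B3LYP-D3(BJ)/def2-SVP in the gas phase is 23.7 kcal/mol above the minimum at the reactant end of the path, with Si1-C9 at 1.99 Å (bond order 0.74), Si1-C8 at 2.88 Å (0.03).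

The point at 98% of that stretch is not the path's end: its energy stands 18.3 kcal/mol above the minimum at the product end of the path. The step carries a 5.4 kcal/mol reaction energy in electronic energy between the minima at the two ends of the path at B3LYP-D3(BJ)/def2-SVP in the gas phase.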